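Look at what hangs on the reacting atoms in `FC(F)[C:6]#[N+:8][N-:1]c1ccccc1.[CH2:2]=[O:3]>>FC(F)[C:6]1=[N:8][N:1](c2ccccc2)[CH2:2][O:3]1`. C6, at one end of the chain of C6, N8 and N1, carries a difluoromethyl group and is otherwise bonded to N8 alone. N8 stands in the middle with a formal plus charge and bears no group at all. N1, at the other end, has a formal minus charge and carries a phenyl ring. The other molecule is a bare carbonyl group: C2 carries two hydrogens, and O3 carries nothing but C2.

As drawn, from left to right, this step is a 1,3-dipolar cycloaddition of a nitrile imine to a carbonyl group.

Comparing the two sides of the drawing gives the bookkeeping. O3 ends up on C6 and C2 ends up on N1, so C6-O3 forms and N1-C2 forms. O3-C2 drops to a single bond, and C6-N8 is drawn triple on the left and double on the right. The product holds a ring of five atoms, C6, N8, N1, C2 and O3, with the difluoromethyl group on C6 and the phenyl ring on N1. At the saddle point the reacting atoms form a ring of five atoms as well.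

For anyone planning this reaction, two questions are open. How high is the barrier on the way to that ring? And how far does the number differ from one level of theory to the next, on identical structures?

The saddle point and the minima on both sides were optimised at B3LYP-D3(BJ)/def2-SVP, and each other level below is a single point on those structures. Here the level is B3LYP-D3(BJ)/def2-SVP in the gas phase, energies are told in electronic energy and a barrier is measured from the separated molecules, save where something else is named. The step itself carries a barrier of 1.4 kcal/mol in electronic energy above the separated molecules at B3LYP-D3(BJ)/def2-SVP in the gas phase. Going through to the ring product, the calculation has a reaction energy of -56.4 kcal/mol in electronic energy between the separate, relaxed molecules of the two sides at B3LYP-D3(BJ)/def2-SVP in the gas phase. The minimum on the reactant side is a complex of the two partners, and that start gives a barrier of 9.4 kcal/mol in electronic energy above the complex of the two partners at B3LYP-D3(BJ)/def2-SVP in the gas phase. Counted from the complex of the two partners the barrier in electronic energy at B3LYP-D3(BJ)/def2-SVP in the gas phase is 8.0 kcal/mol higher than counted from the separated molecules. One caution: in a basis of this size each partner borrows the other's basis functions once the two are close, which lowers the complex and the transition state by a few kcal/mol against the separated molecules (basis-set superposition).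

The next level differs from the geometry's own in its functional, on the same structures and the same basis set. The step now carries a barrier of 5.7 kcal/mol in electronic energy above the separated molecules at B3LYP/def2-SVP//B3LYP-D3(BJ)/def2-SVP in the gas phase. The ring product comes with a reaction energy of -52.1 kcal/mol in electronic energy between the separate, relaxed molecules of the two sides at B3LYP/def2-SVP//B3LYP-D3(BJ)/def2-SVP in the gas phase. In electronic energy in the gas phase, the change from B3LYP-D3(BJ)/def2-SVP to B3LYP/def2-SVP//B3LYP-D3(BJ)/def2-SVP raises the barrier, counted from the separated molecules, by 4.3 kcal/mol.

The last level differs from the geometry's own in its basis set. Here the step carries a barrier of 1.0 kcal/mol in electronic energy above the separated molecules at B3LYP-D3(BJ)/6-31G(d)//B3LYP-D3(BJ)/def2-SVP in the gas phase. In electronic energy in the gas phase, the change from B3LYP-D3(BJ)/def2-SVP to B3LYP-D3(BJ)/6-31G(d)//B3LYP-D3(BJ)/def2-SVP moves the barrier, counted from the separated molecules, by 0.4 kcal/mol: the two values count as about the same. The ring product comes with a reaction energy of -56.1 kcal/mol in electronic energy between the separate, relaxed molecules of the two sides at B3LYP-D3(BJ)/6-31G(d)//B3LYP-D3(BJ)/def2-SVP in the gas phase. Starting from the minimum on the reactant side, the calculation has a barrier of 8.4 kcal/mol in electronic energy above the complex of the two partners at B3LYP-D3(BJ)/6-31G(d)//B3LYP-D3(BJ)/def2-SVP in the gas phase.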